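The bonds to be made and broken carry their atom labels in the reaction as drawn: `C[C:1](=O)[O:5]/[CH:2]=[CH:9]\[CH:4]=[N:8]\C(F)(F)F>>C[C:1](=O)[N:8](C(F)(F)F)/[CH:4]=[CH:9]\[CH:2]=[O:5]`.

As drawn, from left to right, this step is a 1,5-shift of an acyl group from oxygen to nitrogen.

Which bonds are new on the product side, and which are gone? N8-C1 forms and O5-C1 breaks. Both of these bonds end at C1, the carbonyl carbon of an acetyl group.

What is the molecule on the reactant side? `C[C:1](=O)[O:5]/[CH:2]=[CH:9]\[CH:4]=[N:8]\C(F)(F)F` is an enol ester with an imine at the far end of its chain. The acetyl group stands on O5, and O5 has a single bond to C2. C2 and C9 share a carbon-carbon double bond, and C4 and N8 share the carbon-nitrogen double bond of the imine.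

What is the molecule on the product side? `C[C:1](=O)[N:8](/[CH:4]=[CH:9]\[CH:2]=[O:5])C(F)(F)F` is an amide and also an aldehyde, an isomer of the reactant. The acetyl group now stands on N8, the amide nitrogen, and O5 is the aldehyde oxygen on C2.

What happens along the chain from N8 to O5? C2-O5 rises to a double bond and C9-C2 drops to a single bond. C4-C9 rises to a double bond and N8-C4 drops to a single bond.

What sits at the reacting atoms? C1 carries a methyl group and N8 carries a trifluoromethyl group. Each of C2, C9 and C4 carries one hydrogen.

For both reaction energies the reactant side's energy is taken off the product side's: a difference between the reactant and the product, each at its lowest located minimum; the class is one in which one molecule becomes another; the geometries, the harmonic frequencies and the energies all come from one level, B3LYP-D3(BJ)/def2-SVP in the gas phase; 298.15 K, every species an ideal gas at 1 atm. This step's reaction energy is 3.6 kcal/mol in electronic energy and 4.7 kcal/mol in free energy: a correction of +1.1 kcal/mol. By itself the entropy term is +1.5 kcal/mol: no molecule is gained or lost, so little free motion is traded for vibration or back; beside the entropy term stands -0.4 kcal/mol of zero-point energy and thermal enthalpy. Over 14,077 computed steps of every class in which one molecule becomes another (up to 26 non-hydrogen atoms), 0.0 kcal/mol is the median correction, and from -1.7 kcal/mol to +2.8 kcal/mol lie four in five; for any such step of a class not counted here the electronic reaction energy stands as the estimate; margin 2.8 kcal/mol. For the 156 steps counted in this class alone the correction has a median of +1.4 kcal/mol and spans +0.5 kcal/mol to +2.4 kcal/mol in four cases of five; the step told here stands inside that range. The reaction energy in free energy of a further step of this class is estimated by its electronic reaction energy plus 1.4 kcal/mol, the margin being 1.0 kcal/mol, as far as that range reaches from the median; the margins told here describe the correction's spread, not the reaction energy's accuracy. On this step the coarser rule adds nothing: 3.6 kcal/mol against 4.7 kcal/mol computed, 1.1 kcal/mol apart, inside the coarser rule's margin of 2.8 kcal/mol. The class's rule, worked likewise: 3.6 kcal/mol plus 1.4 kcal/mol gives 5.0 kcal/mol, 0.3 kcal/mol from the computed 4.7 kcal/mol, inside the class's margin of 1.0 kcal/mol; on this step the class's rule is the closer of the two.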